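You asked: when one saddle point can be quoted as several different numbers, what is "the barrier" of this step?

Let us begin with the drawing: `C/[CH:4]=[CH:7]/COC/[CH:9]=[CH:1]/[CH:3]=[CH:6]/F>>C[C@H:4]1[C@@H:7]2COC[C@H:9]2[CH:1]=[CH:3][C@H:6]1F`. Fluorine sits on C6, at the end of the chain C9, C1, C3, C6. A methyl group sits on C4, next to C7. C7 and C9 each carry a methylene group, and these two methylene groups are joined through one oxygen atom. Two bonds form, C9-C7 and C6-C4. C1-C3 rises to a double bond, while C9-C1, C3-C6 and C7-C4 each drop to a single bond. The product carries a six-membered carbon ring fused to a five-membered ring that holds the oxygen. As drawn, from left to right, this step is an intramolecular Diels-Alder reaction.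

What could be said from the structures alone? The forecaster reasoned that neither partner was activated. It judged the fluorine on C6 to be a weak perturbation. The forecaster thought the short tether would force the reacting ends into a tight arrangement. The methyl group on C4 was expected to brush past the hydrogen on C6. The forecaster therefore expected a barrier somewhat above that of a simple case. For the reaction energy, one would expect the exchange of pi bonds for sigma bonds to pay strongly. The forecaster reasoned that the fused rings and the eclipsing at the fusion would trim that gain. It reasoned that counting from the relaxed extended reactant would trim it further.

Now to the calculation. Unless something else is named, an energy here is an electronic energy at ωB97M-V/def2-TZVP on geometries from B3LYP-D3(BJ)/def2-SVP in the gas phase and a barrier is counted from the reactant at its lowest located minimum. On that footing the step has a barrier that comes to 28.1 kcal/mol in electronic energy above the reactant at its lowest located minimum at ωB97M-V/def2-TZVP//B3LYP-D3(BJ)/def2-SVP in the gas phase. Concerning this height, the blind forecast of 27.0 kcal/mol for the barrier in electronic energy above the reactant at its lowest located minimum at ωB97M-V/def2-TZVP//B3LYP-D3(BJ)/def2-SVP in the gas phase lies 1.1 kcal/mol under the calculated value and counts as a hit.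

Zero-point energy is the next kind, and here the step shows a barrier that comes to 28.9 kcal/mol in electronic energy with zero-point energy above the reactant at its lowest located minimum at ωB97M-V/def2-TZVP//B3LYP-D3(BJ)/def2-SVP in the gas phase. The enthalpy of activation is the heat content of the saddle point minus that of the reactant, with zero-point and thermal motion counted in. For this kind the calculation has a barrier that comes to 27.6 kcal/mol in enthalpy above the reactant at its lowest located minimum at ωB97M-V/def2-TZVP//B3LYP-D3(BJ)/def2-SVP in the gas phase. Going from electronic energy to enthalpy at B3LYP-D3(BJ)/def2-SVP in the gas phase moves the barrier, counted from the reactant at its lowest located minimum, by 0.5 kcal/mol: the two values count as about the same.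

Going from electronic energy to free energy (harmonic, 1 atm) at B3LYP-D3(BJ)/def2-SVP in the gas phase raises the barrier, counted from the reactant at its lowest located minimum, by 3.9 kcal/mol. The step then shows a barrier that comes to 32.0 kcal/mol in free energy (harmonic, 1 atm) above the reactant at its lowest located minimum at ωB97M-V/def2-TZVP//B3LYP-D3(BJ)/def2-SVP in the gas phase. Treating the low modes differently gives a barrier that comes to 31.1 kcal/mol in free energy (low modes after Grimme, 1 atm) above the reactant at its lowest located minimum at ωB97M-V/def2-TZVP//B3LYP-D3(BJ)/def2-SVP in the gas phase. The other standard state gives a barrier that comes to 31.1 kcal/mol in free energy (low modes after Grimme, 1 M) above the reactant at its lowest located minimum at ωB97M-V/def2-TZVP//B3LYP-D3(BJ)/def2-SVP in the gas phase.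

Where does the step lead? The path ends with a reaction energy of -41.2 kcal/mol in electronic energy between the minima at the two ends of the path at ωB97M-V/def2-TZVP//B3LYP-D3(BJ)/def2-SVP in the gas phase. The same two minima show a reaction energy of -36.6 kcal/mol in electronic energy between the minima at the two ends of the path at B3LYP-D3(BJ)/def2-SVP in the gas phase. The step also has a reaction energy of -37.1 kcal/mol in electronic energy between the reactant and the product, each at its lowest located minimum at ωB97M-V/def2-TZVP//B3LYP-D3(BJ)/def2-SVP in the gas phase. The blind forecast of -33.0 kcal/mol for the reaction energy in electronic energy between the reactant and the product, each at its lowest located minimum at ωB97M-V/def2-TZVP//B3LYP-D3(BJ)/def2-SVP in the gas phase lies 4.1 kcal/mol over the calculated value.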